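What happens at the reacting atoms of this step, and how high is its barrier?

Start with the drawing: `FC(F)[CH2:8][OH:4].C1C[C:1](=[O:7])C1>>FC(F)[CH:8]=[O:4].C1C[CH:1]([OH:7])C1`. The step drawn here, read from left to right, is an uncatalysed transfer of two hydrogens from an alcohol to a carbonyl group. The alcohol `[OH:4][CH2:8]C(F)F` has its hydroxyl oxygen O4 on C8, and O4 carries H4. C8 also bears H8, a second hydrogen and the difluoromethyl group, a carbon with two fluorines on it. The ketone `[O:7]=[C:1]1CCC1` is cyclobutanone, a ring of four carbons. Its carbonyl carbon C1 carries O7 and stands between two ring methylene carbons. That carbon bears no hydrogen. H8 passes from C8 to C1: the H8-C8 bond breaks and the H8-C1 bond forms. H4 passes from O4 to O7: the O4-H4 bond breaks and the H4-O7 bond forms. C8-O4 rises to a double bond, and C1-O7 drops to a single bond. On the right stand the aldehyde `[O:4]=[CH:8]C(F)F`, whose C8 bears one hydrogen and the difluoromethyl group beside O4, and cyclobutanol `[OH:7][CH:1]1CCC1`, whose C1 bears the former H8 and the hydroxyl group made of O7 and the former H4.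

The zero of every barrier is the separated molecules; the level is B3LYP-D3(BJ)/def2-SVP throughout, and the kind of energy is electronic; the geometries are those optimised in the gas phase, and a solvent model enters by single-point energies on them. This step's barrier is 24.8 kcal/mol in the gas phase and 27.6 kcal/mol in a conductor-like polarizable continuum model of acetonitrile, and the shift is +2.8 kcal/mol. Across the 249 steps counted in this class, the shifts centre on a median of +2.4 kcal/mol, with eight of ten inside +1.7 kcal/mol to +3.0 kcal/mol; this step, itself counted, lies within that span. Turning to a further step of this class, its barrier in the gas phase plus 2.4 kcal/mol stands for the one in the conductor-like model of acetonitrile, the margin being 0.7 kcal/mol, the farthest that the span runs from its median; the margin is on the shift alone, not on how true the continuum model is. For the step at hand, 24.8 kcal/mol plus 2.4 kcal/mol gives 27.2 kcal/mol; in the conductor-like model of acetonitrile the calculation finds 27.6 kcal/mol, so that 0.4 kcal/mol lies between the two, inside the margin; had nothing been added, 2.8 kcal/mol would lie between the two. With the geometries unchanged, a better level, ωB97M-V/def2-TZVP, gives this step a gas-phase barrier of 34.6 kcal/mol.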